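Student: When somebody quotes "the barrier" of this cycloaddition, which number is meant?

Tutor: Let us begin with the structures as drawn. The diene `[CH2:3]=[CH:7][C:1](=[CH2:5])Br` carries a bromine atom on C1, an inner carbon; its ends C3 and C5 are plain methylene groups. In `O=C1[CH:2]=[CH:8]C(=O)N1C1CC1` the carbons C2 and C8 each sit next to a carbonyl group of the imide ring, and the nitrogen atom bears a cyclopropyl group. C3-C2 forms and C5-C8 forms. C3-C7 drops to a single bond, C1-C5 drops to a single bond and C2-C8 drops to a single bond, while C7-C1 rises to a double bond that keeps the bromine atom. At the endo transition state the reacting atoms form a ring of six atoms.

The forecaster reasoned that the two carbonyl groups should make the alkene of the imide strongly electron-poor. It thought that the bromine atom would leave the diene at roughly ordinary reactivity, and that the cyclopropyl group would count for almost nothing. The barrier was expected to lie below that of an unactivated alkene but above that of a strongly donating diene. For the reaction energy, the forecaster reasoned that turning two pi bonds into two sigma bonds should release much energy, and that the loss of diene conjugation would take some of it back.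

An energy needs its convention: the level is ωB97M-V/def2-TZVP//B3LYP-D3(BJ)/def2-SVP in the gas phase and the energies are given in electronic energy, unless something else is named; a barrier is counted from the separated molecules. For the saddle point the calculation gives a barrier of 11.5 kcal/mol in electronic energy above the separated molecules at ωB97M-V/def2-TZVP//B3LYP-D3(BJ)/def2-SVP in the gas phase. The blind forecast of 17.0 kcal/mol for the barrier in electronic energy above the separated molecules at ωB97M-V/def2-TZVP//B3LYP-D3(BJ)/def2-SVP in the gas phase came out 5.5 kcal/mol too high. As for the energy of the whole step, the blind forecast of -38.0 kcal/mol for the reaction energy in electronic energy between the separate, relaxed molecules of the two sides at ωB97M-V/def2-TZVP//B3LYP-D3(BJ)/def2-SVP in the gas phase came out 13.8 kcal/mol too high.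

Now we go through the kinds of energy in turn. Zero-point energy is the vibrational energy that a molecule keeps even in its lowest vibrational state. Once it is included, going from electronic energy to electronic energy with zero-point energy at B3LYP-D3(BJ)/def2-SVP in the gas phase raises the barrier, counted from the separated molecules, by 1.6 kcal/mol. The enthalpy comes next: going from electronic energy to enthalpy at B3LYP-D3(BJ)/def2-SVP in the gas phase moves the barrier, counted from the separated molecules, by 0.9 kcal/mol, which counts as about the same. With the harmonic free energy the same saddle point has a barrier of 26.9 kcal/mol in free energy (harmonic, 1 atm) above the separated molecules at ωB97M-V/def2-TZVP//B3LYP-D3(BJ)/def2-SVP in the gas phase. Treating the low modes after Grimme leads to a barrier of 27.7 kcal/mol in free energy (low modes after Grimme, 1 atm) above the separated molecules at ωB97M-V/def2-TZVP//B3LYP-D3(BJ)/def2-SVP in the gas phase. Last comes the standard state, where the harmonic treatment yields a barrier of 25.0 kcal/mol in free energy (harmonic, 1 M) above the separated molecules at ωB97M-V/def2-TZVP//B3LYP-D3(BJ)/def2-SVP in the gas phase and the other treatment yields a barrier of 25.8 kcal/mol in free energy (low modes after Grimme, 1 M) above the separated molecules at ωB97M-V/def2-TZVP//B3LYP-D3(BJ)/def2-SVP in the gas phase.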